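The reaction as drawn is `C[C:6]#[N+:9][O-:2].O=[N+]([O-])c1ccc([N:5]=[C:1]=O)cc1>>C[c:6]1[n:9][o:2][c:1](=O)[n:5]1-c1ccc([N+](=O)[O-])cc1`. A methyl group sits on C6, and C6 is triply bonded to N9. N9 carries the formal positive charge and O2 the formal negative charge, so the two ends of this three-atom unit are C6 and O2. In the other molecule N5 bears a benzene ring, and a nitro group stands opposite N5 on that ring. C1 lies between N5 and a terminal oxygen and is doubly bonded to each. Two bonds form: C6-N5 and O2-C1. These link the ends of the three-atom unit to N5 and C1, so the product holds a ring of five atoms, C6, N9, O2, C1 and N5, with the methyl group still on C6, the terminal oxygen still on C1 and the benzene ring still on N5. As drawn, from left to right, this step is a 1,3-dipolar cycloaddition of a nitrile oxide to an isocyanate.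

How high is the barrier of this step? From which starting point is it counted, how far does the answer move with the level of theory, and what does a continuum medium do to it? Any figure needs a convention. Unless something else is named, barriers are counted from the separated molecules and given in electronic energy, in the gas phase, at ωB97M-V/def2-TZVP//B3LYP-D3(BJ)/def2-SVP. The calculation gives the step a barrier of 17.9 kcal/mol in electronic energy above the separated molecules at ωB97M-V/def2-TZVP//B3LYP-D3(BJ)/def2-SVP in the gas phase.

The two molecules also form a complex, the minimum at the reactant end of the path, and that minimum offers a second starting point for the count. From it the same saddle point carries a barrier of 25.1 kcal/mol in electronic energy above the complex of the two partners at ωB97M-V/def2-TZVP//B3LYP-D3(BJ)/def2-SVP in the gas phase. How far apart do the two starting points lie at the level of the geometry itself? Counted from the complex of the two partners the barrier in electronic energy at B3LYP-D3(BJ)/def2-SVP in the gas phase is 9.2 kcal/mol higher than counted from the separated molecules. One caution: in a basis of this size each partner borrows the other's basis functions once the two are close, which lowers the complex and the transition state by a few kcal/mol against the separated molecules (basis-set superposition).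

The next question concerns the level of theory, with every geometry left in place. With the saddle point and the minima on both sides kept as optimised at B3LYP-D3(BJ)/def2-SVP, the barrier in electronic energy above the separated molecules in the gas phase comes to 17.4 kcal/mol at B3LYP-D3(BJ)/def2-SVP, 15.7 kcal/mol at B3LYP-D3(BJ)/6-31G(d), 17.5 kcal/mol at PBE0-D3(BJ)/def2-SVP and 17.9 kcal/mol at ωB97M-V/def2-TZVP. Measured against the level of the geometry, from B3LYP-D3(BJ)/def2-SVP to B3LYP-D3(BJ)/6-31G(d)//B3LYP-D3(BJ)/def2-SVP the barrier, counted from the separated molecules, falls by 1.7 kcal/mol; both barriers are in electronic energy in the gas phase. In the second comparison, from B3LYP-D3(BJ)/def2-SVP to PBE0-D3(BJ)/def2-SVP//B3LYP-D3(BJ)/def2-SVP the barrier, counted from the separated molecules, moves by 0.1 kcal/mol: the two values count as about the same; both barriers are in electronic energy in the gas phase.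

What remains is the medium around the reacting molecules, and four continuum treatments stand beside the gas phase. First, at B3LYP-D3(BJ)/def2-SVP, in electronic energy, a conductor-like polarizable continuum model of toluene in place of the gas phase moves the barrier, counted from the separated molecules, by 0.3 kcal/mol: the two values count as about the same. Next, at B3LYP-D3(BJ)/def2-SVP, in electronic energy, the SMD (solvation model based on density) continuum model of toluene in place of the gas phase moves the barrier, counted from the separated molecules, by 0.1 kcal/mol: the two values count as about the same. Then, at B3LYP-D3(BJ)/def2-SVP, in electronic energy, a conductor-like polarizable continuum model of acetonitrile in place of the gas phase moves the barrier, counted from the separated molecules, by 0.6 kcal/mol: the two values count as about the same. Finally, at B3LYP-D3(BJ)/def2-SVP, in electronic energy, the SMD (solvation model based on density) continuum model of acetonitrile in place of the gas phase lowers the barrier, counted from the separated molecules, by 1.4 kcal/mol.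

Where does the step lead once the ring has closed? The step ends with a -38.8 kcal/mol reaction energy in electronic energy between the minima at the two ends of the path at B3LYP-D3(BJ)/def2-SVP in the gas phase. It also has a -47.8 kcal/mol reaction energy in electronic energy between the minima at the two ends of the path at ωB97M-V/def2-TZVP//B3LYP-D3(BJ)/def2-SVP in the gas phase.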